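`COC[NH+:5](COC)[BH3-:6].O=[C:7]=[O:3]`

Two methoxymethyl groups sit on the nitrogen N5, which also carries the hydrogen H5 and the boron B6 and bears the formal positive charge as drawn. B6 bears the formal negative charge and three hydrogens, of which H6 is the one that moves. Each methoxymethyl group reaches N5 through its methylene carbon, so the ether oxygens stand one atom away from the reacting nitrogen. The partner is carbon dioxide, with C7 joined by double bonds to O3 and to a second oxygen. The reaction as drawn is `COC[NH+:5](COC)[BH3-:6].O=[C:7]=[O:3]>>COC[N:5](COC)[BH2:6].O=[CH:7][OH:3]`. The step drawn here, read from left to right, is a transfer of two hydrogens from an amine borane to carbon dioxide.

Reading one side against the other, two bonds form, H5-O3 and H6-C7. Two bonds break, H5-N5 and B6-H6. H5 passes from nitrogen to oxygen, and H6 from boron to carbon. C7-O3 drops to a single bond in the drawn product, where the second oxygen stays doubly bonded to C7. The drawn product keeps N5 joined to B6, and neither of these atoms carries a formal charge there. That leaves open how high the passage lies and how the four bonds stand relative to one another on the way.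

Energies are given in electronic energy at B3LYP-D3(BJ)/def2-SVP in the gas phase and a barrier is counted from the complex of the two partners, unless something else is named. By bond order is meant the Wiberg bond order in the IAO basis. To follow the path, look at H5 and H6 and the four bonds they take part in. 4% into the stretch of the path in which the bonds change, the electronic energy at B3LYP-D3(BJ)/def2-SVP in the gas phase stands at 7.3 kcal/mol above the complex of the two partners; H5-O3 is 1.67 Å long (bond order 0.08), H6-C7 is 2.06 Å long (0.04), H5-N5 is 1.02 Å long (0.80), B6-H6 is 1.23 Å long (0.92).

Where does the transition state lie on this stretch? The transition state lies at 53% of the stretch of the path in which the bonds change. How high does the transition state stand? The calculation gives a barrier of 21.4 kcal/mol above the complex of the two partners, in electronic energy at B3LYP-D3(BJ)/def2-SVP in the gas phase. Beside it stands a barrier of 27.2 kcal/mol above the complex of the two partners, in electronic energy at ωB97M-V/def2-TZVP//B3LYP-D3(BJ)/def2-SVP in the gas phase. How far have the four bonds changed by then? The four forming and breaking bonds have made 58% of their change in bond order at the transition state, on average: by that measure (under 40% early, over 60% late) it is central; where it lies on the way, in per cent of the stretch, is another measure. Where do H6-C7 and B6-H6 stand at the transition state against the other bonds? H6-C7 is further along than H5-O3 at the transition state, and at the transition state, H5-N5 is less advanced than H6-C7. B6-H6 and H6-C7 are about equally far along at the transition state, and B6-H6 is further along than H5-N5 at the transition state. The path has a single stage.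

The atoms to look at next are O3 and C7, which H5 and H6 reach in the drawn product. 98% into the stretch of the path in which the bonds change, the electronic energy at B3LYP-D3(BJ)/def2-SVP in the gas phase stands at 9.4 kcal/mol above the complex of the two partners; H5-O3 is 0.99 Å long (bond order 0.76), H6-C7 is 1.12 Å long (0.84), H5-N5 is 1.82 Å long (0.09), B6-H6 is 1.96 Å long (0.07). At 98% of that stretch the path is not yet at its end: the energy there lies 14.3 kcal/mol above the minimum at the product end of the path. The step comes with a reaction energy that comes to -4.9 kcal/mol between the minima at the two ends of the path, in electronic energy at B3LYP-D3(BJ)/def2-SVP in the gas phase.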